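A: Start from the drawing, `Cc1c[o:3][c:6]([OH:2])[c:7]1O`. It is a five-membered ring with one ring oxygen, O3. C6 sits next to O3 and carries the hydroxyl oxygen O2. Its neighbour C7 carries a hydroxyl group too, and a methyl group stands on the ring carbon beyond C7.

B: And the product?

A: `[H]/[O+:2]=[C-:6]/[C:7]1(O)C(C)=C[O:3]1`. C6-O3 breaks and C7-O3 forms. O3 moves from one carbon to the adjacent one, so the ring as drawn contracts to four members. C6 ends up outside the ring, bonded only to C7 and O2. C7 now bears two oxygens.

B: The reacting atoms?

A: O3, C6 and C7, a ring of three atoms at the transition state.

B: What would one say from the structures alone?

A: The forecaster judged the product to be unfavourable on every count, with a small ring and a divalent carbon. It reasoned that the step should therefore be strongly endothermic, and that the transition state should resemble the product. The forecaster thought the hydroxyl groups would help but could make up for none of this. For the barrier it expected the reaction energy plus an increment on top.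

B: And the sequence?

A: The forecaster pictured the old carbon-oxygen bond stretching and giving way first. O3 was then expected to swing over to C7, with the new bond forming mostly past the summit. It expected two recognisable stages through one barrier.

B: Then to the computed path. Conventions, please.

A: On the energies, what follows is electronic energy at B3LYP-D3(BJ)/def2-SVP in the gas phase wherever nothing else is named, with each barrier counted from the minimum at the reactant end of the path. On the bonds, by bond order is meant the Wiberg bond order in the IAO basis, by charge the IAO charge.

B: Where do O3 and its two carbons stand in the opening part of the stretch?

A: 26% into the stretch of the path in which the bonds change, the electronic energy at B3LYP-D3(BJ)/def2-SVP in the gas phase stands at 61.1 kcal/mol above the minimum at the reactant end of the path; C7-O3 is 2.33 Å long (bond order 0.07), C6-O3 is 1.99 Å long (0.47).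

B: Which bond should I watch next?

A: The contact between O3 and C7, at the product end. 99% into that stretch the energy stands at 84.0 kcal/mol; C7-O3 is 1.53 Å long (bond order 0.78), C6-O3 is 2.26 Å long (0.10).

B: What does the calculation say on the sequence?

A: The blind forecast that C6-O3 would change before C7-O3 along the path holds: along the path C6-O3 changes before C7-O3.

B: Where is the summit?

A: The transition state comes at 74% of the stretch of the path in which the bonds change. As to its character, the blind forecast that the transition state would be late holds: judged by how far the bond changes have come, the transition state is late.

B: Does the path divide into parts?

A: Regarding its shape, the forecast that the path would run in two stages does not hold: the path has a single stage.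

B: How high is the summit?

A: The path's own level yields a barrier of 89.7 kcal/mol in electronic energy above the minimum at the reactant end of the path at B3LYP-D3(BJ)/def2-SVP in the gas phase. A single-point energy on the same geometries gives a barrier of 86.6 kcal/mol in electronic energy above the minimum at the reactant end of the path at ωB97M-V/def2-TZVP//B3LYP-D3(BJ)/def2-SVP in the gas phase.

B: And the estimate of the height?

A: The blind forecast of 62.0 kcal/mol for the barrier in electronic energy above the minimum at the reactant end of the path at B3LYP-D3(BJ)/def2-SVP in the gas phase was 27.7 kcal/mol too low.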